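Exam question: for the step `O=[C:8]=[C:7](F)F.CC[C:5]#[C:1]F>>CC[C:5]1=[C:1](F)[C:7](F)(F)[C:8]1=O`, how high is the barrier, and how far does that number differ among the three levels of theory applied to this one saddle point?

Two bonds have to be made, C7-C1 and C8-C5, and no bond has to be cut apart outright. Two multiple bonds give up order instead. C7-C8, a double bond in `O=[C:8]=[C:7](F)F`, drops to a single bond. C5-C1, a triple bond in `CC[C:5]#[C:1]F`, is a double bond in `CC[C:5]1=[C:1](F)[C:7](F)(F)[C:8]1=O`. In the reactants, C7 carries two fluorine atoms and C8 carries the oxygen, while C1 carries one fluorine atom and C5 carries the ethyl group. C7 is joined to C1 and C8 to C5, so a ring of four carbon atoms closes, with the oxygen still on C8 and both fluorine atoms still on C7.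

As drawn, from left to right, this step is a [2+2] cycloaddition of a ketene with an alkyne to a cyclobutenone.

The saddle point and the minima on both sides were optimised at B3LYP-D3(BJ)/def2-SVP. The levels M06-2X/6-311+G(d,p) and ωB97X-D/def2-SVP enter as single points on those optimised structures. This leaves three questions open. Which barrier belongs to each level? What reaction energy stands beside it? And how far does each single-point barrier lie from the one at the level of the geometry?

Energies are given in electronic energy at B3LYP-D3(BJ)/def2-SVP in the gas phase and a barrier is counted from the separated molecules, unless something else is named.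

Take the level of the geometry to begin with. Passing the saddle point of this step takes a barrier of 3.8 kcal/mol at B3LYP-D3(BJ)/def2-SVP in the gas phase, in electronic energy, above the separated molecules. For the complete step, the calculation gives a reaction energy of -86.6 kcal/mol at B3LYP-D3(BJ)/def2-SVP in the gas phase, in electronic energy, between the separate, relaxed molecules of the two sides.

The second level is M06-2X/6-311+G(d,p). Its single point on the saddle point yields a barrier of 7.5 kcal/mol at M06-2X/6-311+G(d,p)//B3LYP-D3(BJ)/def2-SVP in the gas phase, in electronic energy, above the separated molecules. The complete step comes out with a reaction energy of -85.3 kcal/mol at M06-2X/6-311+G(d,p)//B3LYP-D3(BJ)/def2-SVP in the gas phase, in electronic energy, between the separate, relaxed molecules of the two sides. From B3LYP-D3(BJ)/def2-SVP to M06-2X/6-311+G(d,p)//B3LYP-D3(BJ)/def2-SVP the barrier, counted from the separated molecules, rises by 3.7 kcal/mol; both barriers are in electronic energy in the gas phase.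

The third level is ωB97X-D/def2-SVP. On the same saddle point it yields a barrier of 7.4 kcal/mol at ωB97X-D/def2-SVP//B3LYP-D3(BJ)/def2-SVP in the gas phase, in electronic energy, above the separated molecules. For the complete step, the entry is a reaction energy of -92.4 kcal/mol at ωB97X-D/def2-SVP//B3LYP-D3(BJ)/def2-SVP in the gas phase, in electronic energy, between the separate, relaxed molecules of the two sides. From B3LYP-D3(BJ)/def2-SVP to ωB97X-D/def2-SVP//B3LYP-D3(BJ)/def2-SVP the barrier, counted from the separated molecules, rises by 3.6 kcal/mol; both barriers are in electronic energy in the gas phase.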